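The ring where the bonds change comes first, and I need the step in front of me: `CCC/[C:2](C)=[S+:1]/[O-:6].CC[C:7]#[C:4]C>>CCC[C@@:2]1(C)[S:1][O:6][C:7](CC)=[C:4]1C`. C2 carries a propyl and a methyl group and is double-bonded to S1. S1 holds a formal plus charge and bears O6, which holds a formal minus charge. In the other molecule, C4-C7 is a triple bond, with a methyl group on C4 and an ethyl group on C7.

As drawn, from left to right, this step is a 1,3-dipolar cycloaddition of a sulfine (a thiocarbonyl oxide) to an alkyne.

I read the ends of the two molecules. C2-C4 forms. O6-C7 forms. C2-S1 drops to a single bond. C4-C7 drops from a triple to a double bond. At the saddle point the reacting atoms C2, S1, O6, C7 and C4 form a ring of five.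

I settle the footing now. The saddle point and the minima on both sides were optimised at B3LYP-D3(BJ)/def2-SVP. Every other level is a single point on those geometries. How high is the barrier at the geometry's own level? What does each other level do to that number? Energies are given in electronic energy at B3LYP-D3(BJ)/def2-SVP in the gas phase, unless something else is named, and a barrier is counted from the separated molecules.

I take the shifts one at a time, starting with the level that shares the basis set of the geometry's own level. Going from B3LYP-D3(BJ)/def2-SVP to B3LYP/def2-SVP//B3LYP-D3(BJ)/def2-SVP, in electronic energy in the gas phase, raises the barrier, counted from the separated molecules, by 9.3 kcal/mol. Next I change the basis set and keep the functional. Going from B3LYP-D3(BJ)/def2-SVP to B3LYP/6-31G(d)//B3LYP-D3(BJ)/def2-SVP, in electronic energy in the gas phase, raises the barrier, counted from the separated molecules, by 8.5 kcal/mol (this shift includes the effect of dropping the dispersion correction). Now I keep that basis set and change the functional. Going from B3LYP-D3(BJ)/def2-SVP to M06-2X/6-31G(d)//B3LYP-D3(BJ)/def2-SVP, in electronic energy in the gas phase, raises the barrier, counted from the separated molecules, by 2.6 kcal/mol. One level remains, with a new functional and a new basis set. Going from B3LYP-D3(BJ)/def2-SVP to ωB97M-V/def2-TZVP//B3LYP-D3(BJ)/def2-SVP, in electronic energy in the gas phase, raises the barrier, counted from the separated molecules, by 9.6 kcal/mol.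

Now the barriers themselves, in the same order. The calculation gives a barrier of 16.8 kcal/mol in electronic energy above the separated molecules at B3LYP-D3(BJ)/def2-SVP in the gas phase. Next I write down a barrier of 26.1 kcal/mol in electronic energy above the separated molecules at B3LYP/def2-SVP//B3LYP-D3(BJ)/def2-SVP in the gas phase. Then comes a barrier of 25.3 kcal/mol in electronic energy above the separated molecules at B3LYP/6-31G(d)//B3LYP-D3(BJ)/def2-SVP in the gas phase. After it stands a barrier of 19.4 kcal/mol in electronic energy above the separated molecules at M06-2X/6-31G(d)//B3LYP-D3(BJ)/def2-SVP in the gas phase. The row closes with a barrier of 26.4 kcal/mol in electronic energy above the separated molecules at ωB97M-V/def2-TZVP//B3LYP-D3(BJ)/def2-SVP in the gas phase.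

That leaves the two ends of the step, with `CCC[C@@]1(C)SOC(CC)=C1C` on the right. How much energy separates the sides? I start with a reaction energy in electronic energy between the separate, relaxed molecules of the two sides at B3LYP-D3(BJ)/def2-SVP in the gas phase that comes to -57.4 kcal/mol. Next in my row is a reaction energy in electronic energy between the separate, relaxed molecules of the two sides at B3LYP/def2-SVP//B3LYP-D3(BJ)/def2-SVP in the gas phase that comes to -47.4 kcal/mol. Then I note a reaction energy in electronic energy between the separate, relaxed molecules of the two sides at B3LYP/6-31G(d)//B3LYP-D3(BJ)/def2-SVP in the gas phase that comes to -46.3 kcal/mol. The computed row continues with a reaction energy in electronic energy between the separate, relaxed molecules of the two sides at M06-2X/6-31G(d)//B3LYP-D3(BJ)/def2-SVP in the gas phase that comes to -62.0 kcal/mol. I finish with a reaction energy in electronic energy between the separate, relaxed molecules of the two sides at ωB97M-V/def2-TZVP//B3LYP-D3(BJ)/def2-SVP in the gas phase that comes to -47.3 kcal/mol.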